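You asked how the dichlorophenyl ring gets round on its pyrazine, and the place to begin is what stays the same: on both sides of this step every bond is in place, and the start and the end are drawn alike. Here is the molecule: `[c:8]1(-[c:7]2[cH:2]cc(Cl)c[c:6]2[Cl:4])[c:5]([CH3:3])nc(NC(CC)CC)c([n:9]1)C`. The pyrazine is a six-membered ring with its two nitrogens opposite each other. Across that ring from C8 sits an amino group, and its nitrogen holds a carbon bearing two ethyl groups. A methyl group also sits on the carbon beside N9. The other six-membered ring is all carbon and carries two chlorines, and the single bond C8-C7 joins the two rings.

What happens here is the passage of two joined aromatic rings through a common plane. Everything from here on belongs to one path along that turn. A neural network potential named OrbMol v2 provided both geometries and energies. Now read the four ring atoms that flank the bond, as they decide who meets whom. Around C8-C7, C6 bears a chlorine, C2 bears a hydrogen, C5 bears a methyl group and N9 is bare Going through the plane brings C5 past C2 and N9 past C6 The notation names H3 on the methyl group, H2 on C2 and Cl4 on C6, and those are the atoms to watch.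

That leaves several questions. How far do the ring planes swing from one form to the other? How tight do the contacts get on each flank? Do the bond C8-C7 and the angles at C7 give way as the rings pass? What does the climb cost, and do the two forms differ in energy?

Take the ring planes first. The angle between the two ring planes is about 70° in the form it leaves, 0° at the saddle and about 70° in the form it reaches. At the saddle point the torsion angle C5-C8-C7-C6 comes to 180°. Now the contacts, one flank at a time. Where C5 passes C2, H3···H2 closes to 1.96 Å at the saddle, and where N9 passes C6, the nearest approach is N9···Cl4 at 2.81 Å. The skeleton answers as well. At the transition state the angle C8-C7-C6 comes to 125°; it is 122° in the form it leaves and 122° in the form it reaches. At the saddle point C8-C7 measures 1.50 Å; it is 1.49 Å in the form it leaves and 1.49 Å in the form it reaches.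

Then come the energies. The zero is the first minimum, with gas-phase electronic energy. The molecule makes a climb of 11.6 kcal/mol to the saddle point. The path started from a single starting conformer. End minus start is 0.1 kcal/mol, too little to call one the lower. The potential was trained to match ωB97M-V/def2-TZVPD. One further route through the plane exists on this drawing. The passage with C5 facing C6 was not computed.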